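`C/[N:1]=[C:8](\C)[CH-:9][N+:4]#[C:3]c1cc(F)cc(F)c1`

What has to be made and what has to be broken among the bonds C3-N1, C3-N4, C8-N1 and C9-C8 in `C/[N:1]=[C:8](\C)[CH-:9][N+:4]#[C:3]c1cc(F)cc(F)c1>>C[n:1]1[c:8](C)[cH:9][n:4][c:3]1-c1cc(F)cc(F)c1`?

The step drawn here, read from left to right, is a ring closure of a C-imidoyl nitrile ylide to an imidazole.

C3-N1 is the one bond that has to be made, and it joins the two ends of a chain of five atoms: N1, C8, C9, N4, C3. None of the four bonds has to be broken outright. The reactant is an open chain with formal charges on two neighbouring atoms: C9 bears the negative charge and N4 the positive one. N1 carries a methyl group and is joined to C8 by a double bond. C8 carries a second methyl group and is joined by a single bond to C9, which carries one hydrogen. N4 stands between C9 and C3 and is joined to C3 by a triple bond. C3 carries a phenyl ring with fluorine atoms at its two meta positions.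

Three bonds change their order, with the product ring written in alternating single and double bonds. C8-N1 drops to a single bond. C9-C8 rises to a double bond. C3-N4 goes from a triple bond to a double bond.

The product has a new five-membered ring, closed by C3-N1, and it carries no formal charge. N1 now bears its methyl group and two ring neighbours, and C3 holds the fluorinated phenyl ring between N1 and N4.

Counted from the reactant at its lowest located minimum: electronic energies, gas phase, geometries from B3LYP-D3(BJ)/def2-SVP throughout. -0.4 kcal/mol: by so much this step's barrier moves from B3LYP/def2-SVP, 1.6 kcal/mol, to B3LYP-D3(BJ)/def2-SVP, 1.2 kcal/mol. Its class, 42 steps computed alike, has a median of -0.9 kcal/mol for that change, with eight of ten from -1.2 kcal/mol to 0.0 kcal/mol: this step lies inside that span. In eight of ten or more of these steps the class's median, added to the barrier at B3LYP/def2-SVP, gave the barrier at B3LYP-D3(BJ)/def2-SVP to within 0.9 kcal/mol: on a next step of the class computed alike allow for that much. This step's own sum, 0.7 kcal/mol, misses its barrier at B3LYP-D3(BJ)/def2-SVP by 0.5 kcal/mol: within the allowance; with nothing added the two barriers lie 0.4 kcal/mol apart; this step is itself among the 42 steps counted.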